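Look first at what you can read off the drawings. One molecule is `C[N-:5][N+:4]#[C:2]C(F)(F)F`, with a methyl group on N5 and a trifluoromethyl group on C2. The other, in the acetamido member, is the alkene `[CH2:1]=[C:9](C)NC(C)=O`. Its C1 is a bare methylene end, and its C9 carries a methyl group and the acetamido group. The whole step is drawn as `C[N-:5][N+:4]#[C:2]C(F)(F)F.CC(=O)N[C:9](C)=[CH2:1]>>CC(=O)N[C@@:9]1(C)[N:5](C)[N:4]=[C:2](C(F)(F)F)[CH2:1]1`. You can see that C2-C1 forms and N5-C9 forms in the same step, and a ring of five atoms closes. In the isopropyl member the alkene is `[CH2:1]=[C:9](C)C(C)C`, with the same methylene end and the same methyl group on C9. So what has been changed? One group, and an isopropyl group now stands where the acetamido group stood. It sits directly on C9, an atom that takes on a new bond.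

What would you expect from the structures alone? The forecaster reasoned that the trifluoromethyl group would leave C2 short of electrons. It argued that the alkene would then act as the nucleophile. The forecaster expected the lone pair on the acetamido nitrogen to push electron density toward C1. The forecaster thought the isopropyl group would donate only weakly. The forecaster expected the acetamido member to have the lower barrier. It guessed a figure for the gap as well.

Now the barriers: here the level is ωB97M-V/def2-TZVP//B3LYP-D3(BJ)/def2-SVP in the gas phase, energies are told in electronic energy and a barrier is measured from the complex of the two partners, save where something else is named. The blind forecast that the acetamido member would have the lower barrier does not hold: the barrier in electronic energy above the complex of the two partners at ωB97M-V/def2-TZVP//B3LYP-D3(BJ)/def2-SVP in the gas phase for the isopropyl member, 9.9 kcal/mol, is lower than that for the acetamido member, 11.4 kcal/mol.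

What does the swap of groups do to the barrier? The barrier in electronic energy above the complex of the two partners at ωB97M-V/def2-TZVP//B3LYP-D3(BJ)/def2-SVP in the gas phase of the acetamido member lies 1.5 kcal/mol above that of the isopropyl member. And for the size of that gap, the blind forecast of 4.0 kcal/mol for the gap by which the acetamido member would lie below the other, both barriers taken in electronic energy above the complex of the two partners at ωB97M-V/def2-TZVP//B3LYP-D3(BJ)/def2-SVP in the gas phase, came out 5.5 kcal/mol too large.

Now look at each transition state in turn. By bond order is meant the Wiberg bond order in the IAO basis, at B3LYP-D3(BJ)/def2-SVP. Start at the changed atom with N5-C9, then go on to C2-C1 at the other end of the alkene. The two members are about the same in the mean share of their change in bond order that the two forming bonds have made, the share of its change in bond order that C2-C1 has made and the share of its change in bond order that N5-C9 has made, all at the transition state. Where on the path do you stand at that point? The transition state is early in both members. How evenly do the two forming bonds move? The synchronicity at the transition state of the acetamido member, 0.66, is smaller than that at the transition state of the isopropyl member, 0.73.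

Where does the step end? The reaction energy in electronic energy between the minima at the two ends of the path at ωB97M-V/def2-TZVP//B3LYP-D3(BJ)/def2-SVP in the gas phase for the isopropyl member, -70.7 kcal/mol, is lower than that for the acetamido member, -67.3 kcal/mol.

Finally, take the barriers once more. The acetamido member has a 10.5 kcal/mol barrier in electronic energy above the complex of the two partners at B3LYP-D3(BJ)/def2-SVP in the gas phase for the acetamido member. The isopropyl member has a 7.0 kcal/mol barrier in electronic energy above the complex of the two partners at B3LYP-D3(BJ)/def2-SVP in the gas phase for the isopropyl member.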